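In `[CH:6]#[N+:8][CH2-:5].C=CC[CH:1]=[CH2:3]>>C=CC[C@H:1]1[CH:6]=[N:8][CH2:5][CH2:3]1`, two bonds have to be made, C6-C1 and C5-C3, and no bond is drawn as breaking. As drawn, from left to right, this step is a 1,3-dipolar cycloaddition of a nitrile ylide to an alkene. The nitrile ylide `[CH:6]#[N+:8][CH2-:5]` is a chain of three heavy atoms: C6 carries one hydrogen and is triply bonded to N8, which bears the formal positive charge, and N8 is singly bonded to C5, a methylene end with the formal negative charge. In the diene `C=CC[CH:1]=[CH2:3]` the reacting double bond joins C3, a methylene end, to C1, which carries one hydrogen and an allyl group; C1-C3 drops to a single bond. The product `C=CC[C@H:1]1[CH:6]=[N:8][CH2:5][CH2:3]1` has a new five-membered ring, with C6 now doubly bonded to N8, no formal charges, and C1 a stereocentre. Both barriers are electronic energies in the gas phase, counted from the separated molecules, on geometries from B3LYP-D3(BJ)/def2-SVP. The barrier of this step: 8.3 kcal/mol at M06-2X/def2-TZVP; 8.2 kcal/mol at ωB97M-V/def2-TZVP; the move, -0.1 kcal/mol. In its class 250 steps are computed alike, median move -0.2 kcal/mol; the middle eight tenths reach from -0.5 kcal/mol to +0.1 kcal/mol: this step lies inside that span. Little comes from the class's median move, -0.2 kcal/mol, so look to the allowance; the ωB97M-V/def2-TZVP barrier of a next step computed alike is estimated from its M06-2X/def2-TZVP barrier by adding the class's median, and 0.3 kcal/mol is the allowance: the sum lay that near in eight of ten or more of the steps counted. With no median added, this step's two barriers, 8.3 kcal/mol and 8.2 kcal/mol, are 0.1 kcal/mol apart; after the median is added the sum, 8.1 kcal/mol, stands 0.1 kcal/mol away, within the allowance. This step is itself among the 250 steps counted.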